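`C[C:2]#[N+:9][N-:5]/[C:1](C)=[N:7]/C#N`

One bond has to be made here, C2-N7, and none has to be broken, as you can read from the reaction as drawn: `C[C:2]#[N+:9][N-:5]/[C:1](C)=[N:7]/C#N>>C[c:2]1[n:9][n:5][c:1](C)[n:7]1C#N`. The step drawn here, read from left to right, is a ring closure of an N-imidoyl nitrile imine to a 4H-1,2,4-triazole. What else changes? Write the product with localised double bonds and you can count it off. C2-N9 starts as a triple bond and ends as a double bond. N5-C1 rises to a double bond. C1-N7 drops to a single bond. The atoms C2, N9, N5, C1 and N7 then make up a five-membered ring, with the cyano group on N7 and a methyl group on each of C2 and C1.

The saddle point and the minima on both sides were optimised at B3LYP-D3(BJ)/def2-SVP, and every other level you meet here is a single point on those geometries. Two questions are open. How high is the barrier on the way to the ring? And how far does that number differ from level to level?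

Start at the level where the geometries were found. Unless something else is named, an energy here is an electronic energy at B3LYP-D3(BJ)/def2-SVP in the gas phase and a barrier is counted from the minimum at the reactant end of the path. The ring closure shows a barrier of 6.4 kcal/mol in electronic energy above the minimum at the reactant end of the path at B3LYP-D3(BJ)/def2-SVP in the gas phase. And the energy of the whole step? The calculation finds a -36.8 kcal/mol reaction energy in electronic energy between the minima at the two ends of the path at B3LYP-D3(BJ)/def2-SVP in the gas phase.

What does the dispersion term do? At B3LYP-D3(BJ)/def2-SVP, in electronic energy, the D3(BJ) dispersion term lowers the barrier, counted from the minimum at the reactant end of the path, by 1.1 kcal/mol. Strip that term off and you have the next level. The ring closure now shows a barrier of 7.5 kcal/mol in electronic energy above the minimum at the reactant end of the path at B3LYP/def2-SVP//B3LYP-D3(BJ)/def2-SVP in the gas phase. Beside it stands a -34.9 kcal/mol reaction energy in electronic energy between the minima at the two ends of the path at B3LYP/def2-SVP//B3LYP-D3(BJ)/def2-SVP in the gas phase.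

Now take another single point. You get a barrier of 7.5 kcal/mol in electronic energy above the minimum at the reactant end of the path at M06-2X/def2-TZVP//B3LYP-D3(BJ)/def2-SVP in the gas phase. What is the shift against the geometry's own level? Going from B3LYP-D3(BJ)/def2-SVP to M06-2X/def2-TZVP//B3LYP-D3(BJ)/def2-SVP, in electronic energy in the gas phase, raises the barrier, counted from the minimum at the reactant end of the path, by 1.1 kcal/mol. The step as a whole comes with a -39.6 kcal/mol reaction energy in electronic energy between the minima at the two ends of the path at M06-2X/def2-TZVP//B3LYP-D3(BJ)/def2-SVP in the gas phase.

One more single point remains. Here the ring closure shows a barrier of 5.0 kcal/mol in electronic energy above the minimum at the reactant end of the path at ωB97M-V/def2-TZVP//B3LYP-D3(BJ)/def2-SVP in the gas phase. And the shift? Going from B3LYP-D3(BJ)/def2-SVP to ωB97M-V/def2-TZVP//B3LYP-D3(BJ)/def2-SVP, in electronic energy in the gas phase, lowers the barrier, counted from the minimum at the reactant end of the path, by 1.4 kcal/mol. For the whole step the calculation arrives at a -43.3 kcal/mol reaction energy in electronic energy between the minima at the two ends of the path at ωB97M-V/def2-TZVP//B3LYP-D3(BJ)/def2-SVP in the gas phase.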